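Every bond in this molecule stays in place through the step, and the structure at the end is drawn exactly like the structure at the start. Here it is: `N(c1ccccc1Cl)C(=O)C[S:7][c:8]1nnc[n:1][c:9]1-[c:5]1[c:4](ccc[cH:2]1)[Cl:3]`. The source of structures and energies is OrbMol v2 (a neural network potential). Now take the drawing apart with me. Look first at the six-membered ring holding three nitrogen atoms, a triazine, with C9 as one of its carbons. Beside it sits a benzene ring, and C5 is the ring atom tied to C9. A single bond, C9-C5, is all that joins the two rings. What moves here? The motion is the passage of two linked aromatic rings through a common plane. Which atoms flank that bond? Of the four atoms beside the axis, N1 is bare, C8 bears a sulfur substituent, C2 bears a hydrogen and C4 bears a chlorine. Follow S7 outward and you meet a methylene group, then an amide carbonyl, then a nitrogen carrying a second benzene ring with its own chlorine.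

The drawing leaves some matters open, and you can put them as questions. Who meets whom when the rings share one plane? How far must the rings turn to get there? How near do the neighbours come, and does the frame give way? Take them in order. In the flat form C8 lines up with C2, and N1 with C4. The twist of one ring against the other moves from about 70° through 4° in the transition state to about 80°. At the transition state the torsion C8-C9-C5-C4 comes to -176°. On the edge where C8 faces C2, the closest contact at the saddle point is S7···H2 at 2.20 Å. Where N1 passes C4, N1···Cl3 closes to 2.81 Å in the transition structure. The angle C9-C5-C4 moves from 121° through 124° at the saddle to 121°. C9-C5 is 1.49 Å at all three points.

That is the shape of the step at its three points, and the energies come next. The measure is gas-phase electronic energy, from the first minimum. The molecule makes a climb of 13.4 kcal/mol to the saddle point. One starting conformer lies behind the barrier. End minus start comes to 0.6 kcal/mol, and the two count as level. How far can you lean on these figures? The potential approximates ωB97M-V in def2-TZVPD. The axis also offers the rings a second way through, with the partners exchanged. The passage with C8 facing C4 was not computed.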